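I start with what is drawn. The reactants are a bare bromide, `[Br-:2]`, and a quaternary ammonium cation, `CC(C)[CH2:4][N+:7](C)(C)C`. C4 is a methylene carbon. On one side it carries N7, which bears three methyl groups and the positive charge. On the other side it is joined to a carbon with two methyl groups, an isopropyl unit. Br2-C4 forms and C4-N7 breaks in the same step. The products, `CC(C)CBr` and `CN(C)C`, are both neutral.

Before any number, an outside view. The forecaster pictured a backside displacement at a primary carbon. It reasoned that the branching next to C4 would add some cost to the approach of the bromide. The forecaster argued that a polar continuum should stabilise the two separate ions beyond what it does for the saddle point with its spread-out charge, so the barrier should go up. It reasoned that the neutral products would give up that stabilisation too, so the reaction should cost energy. The forecaster thought that freeing the nitrogen from its fourth substituent would return part of that cost.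

Now I need a convention: energies are given in electronic energy at ωB97M-V/def2-TZVP//B3LYP-D3(BJ)/ma-def2-SVP (with p functions on hydrogen) in a conductor-like polarizable continuum model of acetonitrile, unless something else is named, and a barrier is counted from the separated molecules; the geometries were optimised in that medium too. For the climb itself I get a barrier of 35.1 kcal/mol in electronic energy above the separated molecules at ωB97M-V/def2-TZVP//B3LYP-D3(BJ)/ma-def2-SVP (with p functions on hydrogen) in a conductor-like polarizable continuum model of acetonitrile. The blind forecast of 29.0 kcal/mol for the barrier in electronic energy above the separated molecules at ωB97M-V/def2-TZVP//B3LYP-D3(BJ)/ma-def2-SVP (with p functions on hydrogen) in a conductor-like polarizable continuum model of acetonitrile was 6.1 kcal/mol too low. On the balance between the two sides, the blind forecast of 7.0 kcal/mol for the reaction energy in electronic energy between the separate, relaxed molecules of the two sides at ωB97M-V/def2-TZVP//B3LYP-D3(BJ)/ma-def2-SVP (with p functions on hydrogen) in a conductor-like polarizable continuum model of acetonitrile was 16.3 kcal/mol too low.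

That was one kind of energy. I go on to the next. With the vibrational ground state included, going from electronic energy to electronic energy with zero-point energy at B3LYP-D3(BJ)/ma-def2-SVP (with p functions on hydrogen) in a conductor-like polarizable continuum model of acetonitrile lowers the barrier, counted from the separated molecules, by 3.6 kcal/mol. Thermal terms next: going from electronic energy to enthalpy at B3LYP-D3(BJ)/ma-def2-SVP (with p functions on hydrogen) in a conductor-like polarizable continuum model of acetonitrile lowers the barrier, counted from the separated molecules, by 3.3 kcal/mol. With the entropy included, the same saddle point shows a barrier of 38.0 kcal/mol in free energy (harmonic, 1 atm) above the separated molecules at ωB97M-V/def2-TZVP//B3LYP-D3(BJ)/ma-def2-SVP (with p functions on hydrogen) in a conductor-like polarizable continuum model of acetonitrile. The treatment after Grimme lets each vibration's entropy lie between that of a harmonic oscillator and that of a free rotor, closer to the rotor the softer the vibration, while zero-point energy and enthalpy stay harmonic. Applied here, it leads to a barrier of 38.5 kcal/mol in free energy (low modes after Grimme, 1 atm) above the separated molecules at ωB97M-V/def2-TZVP//B3LYP-D3(BJ)/ma-def2-SVP (with p functions on hydrogen) in a conductor-like polarizable continuum model of acetonitrile. I change the standard state and keep the harmonic entropy, and I arrive at a barrier of 36.1 kcal/mol in free energy (harmonic, 1 M) above the separated molecules at ωB97M-V/def2-TZVP//B3LYP-D3(BJ)/ma-def2-SVP (with p functions on hydrogen) in a conductor-like polarizable continuum model of acetonitrile.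

Last, I keep the geometries and vary the functional: the barrier in electronic energy above the separated molecules in a conductor-like polarizable continuum model of acetonitrile, always with the saddle point and the minima on both sides as optimised at B3LYP-D3(BJ)/ma-def2-SVP (with p functions on hydrogen), comes to 32.0 kcal/mol at B3LYP-D3(BJ)/ma-def2-SVP (with p functions on hydrogen), 36.9 kcal/mol at M06-2X/def2-TZVP, 32.9 kcal/mol at PBE0-D3(BJ)/def2-TZVP, 37.1 kcal/mol at ωB97X-D/def2-TZVP and 35.1 kcal/mol at ωB97M-V/def2-TZVP.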